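Question: for the step `C=[N:1][C:3](C)(O)[C:2](C)(N)[OH:9]>>C=[N:1][C:2](C)(N)[C:3](C)(O)[OH:9]`, how high is the barrier, how long are the two bonds to O9 at the saddle point, and where on the path does the saddle point lie?

The forecaster could see the two structures, the four bonds that change, and the method and medium that were to be used. It could see no energy, no distance and no bond order from the calculation. The reactant `C=[N:1][C:3](C)(O)[C:2](C)(N)[OH:9]` carries the imine nitrogen N1 on C3 and the hydroxyl oxygen O9 on C2. In the product `C=[N:1][C:2](C)(N)[C:3](C)(O)[OH:9]` the two have changed places. C3-N1 breaks and C2-O9 breaks, while C2-N1 forms and C3-O9 forms. The bond between C2 and C3 stays, and the reacting atoms close a ring of four atoms at the saddle point.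

The forecaster pictured both migrating atoms bridging the two carbons in one motion, each about midway between its old carbon and its new one. It reasoned that both carbons would take on partial positive character, since each migrating group would be only partly bonded to either carbon. The forecaster thought this charge would be supported by the lone pairs of the amino group on C2 and of the hydroxyl group on C3. It reasoned that the lone pairs of N1 and O9 would help in the bridging positions, and that the methyl groups would add some further support. The forecaster argued that weakening four bonds at once on saturated carbons should still be costly, so it expected the barrier to stay above that of a single shift assisted by a heteroatom. The forecaster judged the stabilisation of the two substituted carbons to be alike in reactant and product, so it expected a reaction near thermoneutral and a central transition state. In such a bridged geometry the breaking and the forming bond to O9 should be stretched beyond a normal carbon-oxygen bond by nearly the same amount.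

Geometry comes before energy. In the reactant the optimised structure has a C2-O9 distance of 1.43 Å at the reactant end of the path. The saddle point shows a C2-O9 distance of 2.12 Å at the transition state. For this breaking bond, the forecast of 1.95 Å for C2-O9 was 0.17 Å too short. The other bond to O9 is found with a C3-O9 distance of 1.99 Å, and it ends as a C3-O9 distance of 1.40 Å at the product end of the path. The blind forecast of 1.97 Å for C3-O9 at the transition state was 0.02 Å too short, which counts as a hit. The two bonds to nitrogen complete the ring with a C3-N1 distance of 2.26 Å and a C2-N1 distance of 2.42 Å.

The next question is how far each bond has come; here charges are IAO charges and bond orders are Wiberg bond orders in the IAO basis, at B3LYP-D3(BJ)/def2-SVP. Of the breaking bonds, C2-O9 has made 79% of its change in bond order at the transition state and C3-N1 has made 75% of its change in bond order. Of the forming bonds, C3-O9 has made 30% of its change in bond order and C2-N1 has made 13% of its change in bond order. Over the whole ring, the four forming and breaking bonds have made 49% of their change in bond order on average. On the place of the saddle point, the blind forecast that the transition state would be central holds: the transition state is central.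

The energy remains, and for it the level is ωB97M-V/def2-TZVP//B3LYP-D3(BJ)/def2-SVP in the gas phase and the energies are given in electronic energy, unless something else is named; a barrier is counted from the minimum at the reactant end of the path. The two minima are separated by a reaction energy in electronic energy between the minima at the two ends of the path at ωB97M-V/def2-TZVP//B3LYP-D3(BJ)/def2-SVP in the gas phase that comes to -3.1 kcal/mol. The climb to the four-membered ring comes out as an 89.0 kcal/mol barrier in electronic energy above the minimum at the reactant end of the path at ωB97M-V/def2-TZVP//B3LYP-D3(BJ)/def2-SVP in the gas phase. As to its height, the blind forecast of 44.0 kcal/mol for the barrier in electronic energy above the minimum at the reactant end of the path at ωB97M-V/def2-TZVP//B3LYP-D3(BJ)/def2-SVP in the gas phase was 45.0 kcal/mol too low.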